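`C[C:9](=O)[O:4]/[CH:8]=[N:1]/c1ccc(F)cc1`

The bonds N1-C9 and O4-C9 are the ones to be made and broken in `C[C:9](=O)[O:4]/[CH:8]=[N:1]/c1ccc(F)cc1>>C[C:9](=O)[N:1](c1ccc(F)cc1)[CH:8]=[O:4]`. The step drawn here, read from left to right, is a Mumm rearrangement. The reactant is an open chain of four reacting atoms, C9, O4, C8 and N1. C9 is the carbonyl carbon of an acetyl group, bearing a methyl group and a carbonyl oxygen, and it is attached by a single bond to O4. O4 is attached in turn to C8, which bears one hydrogen and is joined by a double bond to N1. N1 bears a phenyl ring with a fluorine para to the nitrogen. In this step N1-C9 forms and O4-C9 breaks, which detaches the acetyl group from O4 and attaches it to N1. In the same step C8-O4 rises to a double bond and C8-N1 drops to a single bond. In the product `C[C:9](=O)[N:1]([CH:8]=[O:4])c1ccc(F)cc1`, N1 is bonded to three carbons: C9 of the acetyl group, C8 and the ring carbon, and C8 is now a formyl carbon, bearing its hydrogen and a double bond to O4. The two barriers told here count from the reactant at its lowest located minimum; in this class one molecule passes through the saddle point; all at B3LYP-D3(BJ)/def2-SVP in the gas phase, the geometries and harmonic frequencies too. A barrier with zero-point energy is the electronic barrier plus the change in the energy that vibrations retain at absolute zero. The electronic barrier of this step, 22.6 kcal/mol, becomes 21.8 kcal/mol with zero-point energy: the correction amounts to -0.8 kcal/mol. Four in five of 155 counted steps of the class show a correction from -1.1 kcal/mol to -0.6 kcal/mol, median -0.8 kcal/mol; this step's correction lies inside that range. Taking 0.8 kcal/mol off the electronic barrier of each of these steps gave the one with zero-point energy to within 0.3 kcal/mol in at least four cases in five: the margin to keep. Checked on this step itself: 21.8 kcal/mol from the rule, 21.8 kcal/mol from the calculation, a distance of 0.0 kcal/mol, inside the margin.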